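Let us start with what the board shows. One carbodiimide is `CN=C=NC1CCC1`, the other is `CN=C=Nc1ccco1`, and each meets the acid `CC(=O)O`. For the first pair the reaction as drawn is `CN=[C:6]=[N:10]C1CCC1.C[C:4](=[O:7])[OH:1]>>C/N=[C:6](/[NH:10]C1CCC1)[O:7][C:4](C)=[O:1]`. In both, C6 is the central carbon, doubly bonded to N10 and to a nitrogen that carries a methyl group. The acid brings O7 on C4 and H1 on O1. Two bonds form, C6-O7 and N10-H1, and O1-H1 breaks. The one thing we change sits on N10: a cyclobutyl group in one member, a 2-furyl group in the other. That places it directly on an atom that takes up a new bond, and one atom away from C6, which takes up the other.

The forecaster reasoned that a cyclobutyl group would make N10 somewhat more basic but would do nothing for C6. It reasoned that a 2-furyl ring would pull electron density away from N10 and would make attack at C6 easier. Attack at C6 was thought to be the part of the step most sensitive to the group. The forecaster concluded that the 2-furyl member would have the lower barrier, and it guessed how large the gap would be.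

Barriers are counted from the complex of the two partners; unless something else is named they are given in electronic energy, in the gas phase, at ωB97M-V/def2-TZVP//B3LYP-D3(BJ)/def2-SVP. The blind forecast that the 2-furyl member would have the lower barrier does not hold: the barrier in electronic energy above the complex of the two partners at ωB97M-V/def2-TZVP//B3LYP-D3(BJ)/def2-SVP in the gas phase for the cyclobutyl member, 17.0 kcal/mol, is lower than that for the 2-furyl member, 20.2 kcal/mol. On the size of the gap, the blind forecast of 2.0 kcal/mol for the gap by which the 2-furyl member would lie below the other, both barriers taken in electronic energy above the complex of the two partners at ωB97M-V/def2-TZVP//B3LYP-D3(BJ)/def2-SVP in the gas phase, came out 5.2 kcal/mol too large. Going from the cyclobutyl member to the 2-furyl member, the barrier in electronic energy above the complex of the two partners at ωB97M-V/def2-TZVP//B3LYP-D3(BJ)/def2-SVP in the gas phase of the 2-furyl member lies 3.2 kcal/mol above that of the cyclobutyl member.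

Now we go to the two transition states and read them bond by bond. The charges are IAO charges and the bond orders are of Wiberg's kind, in the IAO basis, at B3LYP-D3(BJ)/def2-SVP. We begin at N10, where the group sits, with the two bonds to H1. In the calculation, O1-H1 and N10-H1 are about equally far along at the transition state of the cyclobutyl member, and N10-H1 and O1-H1 are about equally far along at the transition state of the 2-furyl member.

Then we turn to C6-O7, the bond at the carbon next to N10. For the cyclobutyl member we set it beside each bond to H1: at the transition state of the cyclobutyl member, N10-H1 is further along than C6-O7, and O1-H1 is further along than C6-O7 at the transition state of the cyclobutyl member. The same two questions go to the other member. At the transition state of the 2-furyl member, N10-H1 is further along than C6-O7, and at the transition state of the 2-furyl member, C6-O7 is less advanced than O1-H1.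

How evenly do the three bonds change? The synchronicity at the transition state of the cyclobutyl member, 0.75, is smaller than that at the transition state of the 2-furyl member, 0.85. Where on the path do the two saddle points stand? The transition state is central in both members. We can be brief on several quantities at once: the two members are about the same in the mean share of their change in bond order that the three forming and breaking bonds have made, the charge on N10, the charge on C6 and the charge on H1, all at the transition state.

What we still have to look at are the two oxygens of the acid. The charge on O7 at the transition state of the 2-furyl member, -0.49 e, is more positive than that at the transition state of the cyclobutyl member, -0.53 e, and the charge on O1 at the transition state of the 2-furyl member, -0.49 e, is more positive than that at the transition state of the cyclobutyl member, -0.53 e.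

Where does the step end? The reaction energy in electronic energy between the minima at the two ends of the path at ωB97M-V/def2-TZVP//B3LYP-D3(BJ)/def2-SVP in the gas phase for the 2-furyl member, -3.7 kcal/mol, is higher than that for the cyclobutyl member, -7.7 kcal/mol.

We close on the barriers once more. The cyclobutyl member has a barrier for the cyclobutyl member of 15.5 kcal/mol in electronic energy above the complex of the two partners at B3LYP-D3(BJ)/def2-SVP in the gas phase. The 2-furyl member comes to a barrier for the 2-furyl member of 18.1 kcal/mol in electronic energy above the complex of the two partners at B3LYP-D3(BJ)/def2-SVP in the gas phase.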